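Notes to self on a swap of two neighbouring groups. The reactant is `C[C@H:9]([O:4]N)[C@H:6](C)[NH2:5]`, the product `C[C@@H:9]([NH2:5])[C@@H:6](C)[O:4]N`. C9 and C6 are adjacent carbons of a butane chain, and both carry a methyl group and a hydrogen. C9 holds the aminooxy group through O4, and C6 holds the amino nitrogen N5. In the product the two substituents have traded places. N5 now sits on C9 and O4 on C6, and both stereocentres are drawn with the opposite descriptor.

Reading the bonds off the drawings: C9-N5 forms and C6-O4 forms, while C9-O4 breaks and C6-N5 breaks. That is two bonds made and two broken. The reacting atoms C9, O4, C6 and N5 close a ring of four atoms at the transition state. The atoms on the two sides are of the same kinds with the same neighbours, so reactant and product are drawn as mirror-image partners.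

What does the swap cost, and what separates the two ends? One convention before the energies: unless something else is named, an energy here is an electronic energy at ωB97M-V/def2-TZVP on geometries from B3LYP-D3(BJ)/def2-SVP in the gas phase, and a barrier is counted from the minimum at the reactant end of the path. For the climb, the optimised path has an 80.0 kcal/mol barrier in electronic energy above the minimum at the reactant end of the path at ωB97M-V/def2-TZVP//B3LYP-D3(BJ)/def2-SVP in the gas phase. Between the ends it has a reaction energy of 0.0 kcal/mol in electronic energy between the minima at the two ends of the path at ωB97M-V/def2-TZVP//B3LYP-D3(BJ)/def2-SVP in the gas phase. As for where the top lies along the way, the saddle point is central.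

Now the question I want to be able to answer with no computer at hand: how near does one get to that barrier from related reactions alone? What makes them one class?

The class is defined by the bonds that form and break (C9-N5 and C6-O4 form, and C9-O4 and C6-N5 break), by one reactant molecule and by the RGD1 data set, computed anew at B3LYP-D3(BJ)/def2-SVP; nothing else is shared by rule. The numbers of the class are counted over the 52 reactions of this class from the RGD1 data set that we have computed anew, each with a path of our own that joins its two ends.

The anchor is a median barrier of the class of 80.5 kcal/mol in electronic energy above the minimum at the reactant end of the path. It is a median, and it is not this reaction's barrier. For the present case, the class card's estimate of 80.6 kcal/mol for the barrier in electronic energy above the minimum at the reactant end of the path at ωB97M-V/def2-TZVP//B3LYP-D3(BJ)/def2-SVP in the gas phase, made without this reaction, came out 0.6 kcal/mol too high. How reliable is this sort of estimate across the set? The card's own test gives a mean absolute error of 4.8 kcal/mol for the card's own estimate of the barrier in electronic energy (the median of the other members), each member left out in turn. In the same test, for 31% of the members the left-out estimate lies within two kcal/mol of the calculated barrier.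

Lengths next, the oxygen bonds to begin with. Across the set there is a median C9-O4 length of 2.32 Å at the transition states of the class, with a 90th-percentile C9-O4 length of 2.44 Å. On the side of the new oxygen bond there is a 90th-percentile C6-O4 length of 2.43 Å. For the breaking nitrogen bond the set has a 10th-percentile C6-N5 length of 1.59 Å.

How do the card's length estimates do for this reaction? On the breaking oxygen bond, the class card's estimate of 2.32 Å for C9-O4 at the transition state, made without this reaction, came out 0.02 Å too short. On the forming one, the class card's estimate of 2.27 Å for C6-O4 at the transition state, made without this reaction, came out 0.07 Å too short. For the new nitrogen bond, the class card's estimate of 1.69 Å for C9-N5 at the transition state, made without this reaction, came out 0.06 Å too long. For the old one, the class card's estimate of 1.68 Å for C6-N5 at the transition state, made without this reaction, came out 0.05 Å too long.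

Finally the geometry of this saddle point itself, which has 1.63 Å for C9-N5 and 2.34 Å for C6-O4 and 2.34 Å for C9-O4 and 1.63 Å for C6-N5 at the transition state.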